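How high is the climb when the radical carbon of the substrate meets the methyl acrylate? Here is the step as drawn: `C(=C1/SC(N(C1=O)[CH:5]CC)=S)/c1ccc(OC)cc1.O=C(OC)[CH:1]=[CH2:3]>>[CH:1]([CH2:3][C@@H:5](N1C(S/C(=C\c2ccc(OC)cc2)C1=O)=S)CC)C(=O)OC`. The drawing shows an addition of a carbon radical to an alkene that bears an acceptor group.

Start with what changes in the drawing. C5-C3 is the one new bond, and nothing is drawn as breaking. C3-C1 falls to a single bond, and in the product the radical centre sits on C1.

Now the neighbours of the reacting atoms. C5 carries an ethyl group, one hydrogen and the ring nitrogen. That nitrogen belongs to a ring of five atoms, which also holds a sulfur atom, a carbonyl group and a thiocarbonyl group. The fifth ring atom has a double bond out to a carbon bearing a benzene ring with a methoxy group. On the other partner, C3 is the methylene end of the alkene, and C1 carries the ester group.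

Two questions come up at the saddle point. How close have C5 and C3 come? How far has C3-C1 stretched? The computed saddle point shows C5-C3 at 2.27 Å at the saddle point. Side by side, the alkene bond shows C3-C1 of length 1.32 Å at the reactant end of the path, a C3-C1 distance of 1.35 Å in the transition state and a C3-C1 distance of 1.48 Å at the product end of the path. The new bond has C5-C3 at 1.55 Å at the product end.

What does all this cost in energy? For the figures here, the measure is gas-phase free energy (1 atm, 298 K, Grimme's treatment of low modes), from the complex of both partners. A neural network potential named OrbMol v2 supplied both geometries and energies. This step has a barrier of 5.8 kcal/mol. And where does it finish? The calculation closes the step with a reaction energy of -20.2 kcal/mol, between the two end minima. The barrier counts from one arrangement and conformer of the partners, and a lower one is not ruled out. The potential was fitted to ωB97M-V/def2-TZVPD.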